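A: Take `CO[C:6]([O:7][CH2:1][C:4](Oc1ccccc1)=[CH2:8])=[CH2:3]`. C6 carries a methoxy group and is double-bonded to the methylene end C3. O7 links C6 to the methylene carbon C1, and C1 is joined to C4, which carries a phenoxy group and is double-bonded to the methylene end C8.

B: So C1, C3 and C8 bear hydrogens and nothing else?

A: Yes. The two groups other than hydrogen stand on C6 and C4.

B: What has to happen to these atoms?

A: The change as drawn is `CO[C:6]([O:7][CH2:1][C:4](Oc1ccccc1)=[CH2:8])=[CH2:3]>>CO[C:6](=[O:7])[CH2:3][CH2:8][C:4](Oc1ccccc1)=[CH2:1]`. C3-C8 forms and O7-C1 breaks. C6-O7 rises to a double bond and C1-C4 rises to a double bond. C3-C6 drops to a single bond and C4-C8 drops to a single bond.

B: And what comes out?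

A: The product is `[CH2:1]=[C:4]([CH2:8][CH2:3][C:6](=[O:7])OC)Oc1ccccc1`. C6 is now the carbon of the ester group, and a chain runs from it through C3 and C8 to C4. C4 keeps the phenoxy group and has C1 as its methylene end.

B: Then where is the fork? Do the two paths make different bonds?

A: They make and break the same bonds and reach the same product. The fork lies in the shape of the saddle point. C3, C6, O7, C1, C4 and C8 form a ring of six atoms. On the chair path that ring lies roughly as in the chair form of cyclohexane, and on the boat path roughly as in its boat form.

B: What would one forecast from the structures alone?

A: The forecaster reasoned that no substituent on the reacting atoms would penalize the chair. It argued that the partial bonds would be staggered in the chair. It reasoned that C3-C8 and O7-C1 would sit eclipsed in the boat. The forecaster argued that nothing would force a boat. The forecaster expected that the chair path would have the lower barrier.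

B: And the barriers?

A: Unless something else is named, an energy here is an electronic energy at ωB97M-V/def2-TZVP on geometries from B3LYP-D3(BJ)/def2-SVP in the gas phase and a barrier is counted from the reactant at its lowest located minimum. On the two barriers, the blind forecast that the chair path would have the lower barrier does not hold: the barrier in electronic energy above the reactant at its lowest located minimum at ωB97M-V/def2-TZVP//B3LYP-D3(BJ)/def2-SVP in the gas phase on the chair path, 28.2 kcal/mol, and that on the boat path, 29.0 kcal/mol, are about the same.

B: What gap does that leave between them?

A: The barrier in electronic energy above the reactant at its lowest located minimum at ωB97M-V/def2-TZVP//B3LYP-D3(BJ)/def2-SVP in the gas phase of the boat path and that of the chair path lie 0.8 kcal/mol apart, which counts as about the same. The chair path and the boat path lie too close to name a winner.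

B: And the overall change from reactant to product?

A: For that change, the reaction energy in electronic energy between the reactant and the product, each at its lowest located minimum at ωB97M-V/def2-TZVP//B3LYP-D3(BJ)/def2-SVP in the gas phase on the chair path, -39.2 kcal/mol, and that on the boat path, -38.7 kcal/mol, are about the same.

B: Now the saddle points themselves.

A: The bond orders are of Wiberg's kind, in the IAO basis, at B3LYP-D3(BJ)/def2-SVP. The transition state is early in both paths.

B: Which of the two drawn bonds has moved further at each saddle point?

A: On the chair path, O7-C1 is further along than C3-C8 at the chair transition state. The boat path gives the same ordering: O7-C1 is further along than C3-C8 at the boat transition state.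

B: Now set the paths side by side, bond by bond.

A: The two paths are about the same in the mean share of their change in bond order that the two forming and breaking bonds have made, the share of its change in bond order that C3-C8 has made and the synchronicity, all at the transition state.

B: Where do they part, then?

A: At the breaking bond: the share of its change in bond order that O7-C1 has made at the chair transition state, 46%, is smaller than that at the boat transition state, 52%.

B: One last check: what of the barriers at the level used for the geometries?

A: There, the barrier in electronic energy above the reactant at its lowest located minimum at B3LYP-D3(BJ)/def2-SVP in the gas phase on the chair path, 22.6 kcal/mol, and that on the boat path, 22.1 kcal/mol, are about the same.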